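Let us put the step on the board: `N#CCC1(CC#N)C[C:4](=[O+:3][O-:9])C1>>N#CCC1(CC#N)C[C:4]2(C1)[O:3][O:9]2`. The left side holds a four-membered carbon ring, and one ring carbon bears two cyanomethyl groups. C4 stands across the ring from that carbon. C4 has two ring methylene groups beside it and O3 on it, drawn with a double bond. O3 carries the positive formal charge, and its neighbour O9 carries the negative one. On the right, O9 is bonded to C4 as well, and C4-O3 drops to a single bond. The right side holds a three-membered ring of one carbon and two oxygens. The step drawn here, read from left to right, is a closure of a carbonyl oxide to a dioxirane.

How high is the saddle point between these two ends? When we say "the barrier", which number do we mean? And where does the step lead?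

Before we quote any energy, we fix the convention: energies are given in electronic energy at ωB97M-V/def2-TZVP//B3LYP-D3(BJ)/def2-SVP in the gas phase and a barrier is counted from the reactant at its lowest located minimum, unless something else is named. The calculation finds a barrier of 17.3 kcal/mol at ωB97M-V/def2-TZVP//B3LYP-D3(BJ)/def2-SVP in the gas phase, in electronic energy, above the reactant at its lowest located minimum.

Now we walk through the kinds of energy, one at a time. With zero-point energy included, we have a barrier of 16.5 kcal/mol at ωB97M-V/def2-TZVP//B3LYP-D3(BJ)/def2-SVP in the gas phase, in electronic energy with zero-point energy, above the reactant at its lowest located minimum. Enthalpy brings us to a barrier of 16.2 kcal/mol at ωB97M-V/def2-TZVP//B3LYP-D3(BJ)/def2-SVP in the gas phase, in enthalpy, above the reactant at its lowest located minimum. Next on the board comes a barrier of 17.4 kcal/mol at ωB97M-V/def2-TZVP//B3LYP-D3(BJ)/def2-SVP in the gas phase, in free energy (harmonic, 1 atm), above the reactant at its lowest located minimum.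

The treatment of low modes after Grimme gives each vibration an entropy between that of a harmonic oscillator and that of a free rotor, nearer the rotor the softer the vibration, while zero-point energy and enthalpy stay harmonic. With that treatment we write down a barrier of 17.1 kcal/mol at ωB97M-V/def2-TZVP//B3LYP-D3(BJ)/def2-SVP in the gas phase, in free energy (low modes after Grimme, 1 atm), above the reactant at its lowest located minimum.

The standard state is the remaining change. The harmonic treatment gives a barrier of 17.4 kcal/mol at ωB97M-V/def2-TZVP//B3LYP-D3(BJ)/def2-SVP in the gas phase, in free energy (harmonic, 1 M), above the reactant at its lowest located minimum. The treatment after Grimme gives a barrier of 17.1 kcal/mol at ωB97M-V/def2-TZVP//B3LYP-D3(BJ)/def2-SVP in the gas phase, in free energy (low modes after Grimme, 1 M), above the reactant at its lowest located minimum.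

Now the far end of the path. We find a reaction energy of -23.0 kcal/mol at B3LYP-D3(BJ)/def2-SVP in the gas phase, in electronic energy, between the minima at the two ends of the path. We also find a reaction energy of -27.5 kcal/mol at ωB97M-V/def2-TZVP//B3LYP-D3(BJ)/def2-SVP in the gas phase, in electronic energy, between the minima at the two ends of the path.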